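`COC(=O)[C:6]#[N+:9][N-:5]C.N#CC[N:7]=[CH2:2]`

C6-N7 and N5-C2 are the two bonds that have to be made in `COC(=O)[C:6]#[N+:9][N-:5]C.N#CC[N:7]=[CH2:2]>>COC(=O)[C:6]1=[N:9][N:5](C)[CH2:2][N:7]1CC#N`, and one bond each has to go from the C6-N9 triple bond and the N7-C2 double bond. The step drawn here, read from left to right, is a 1,3-dipolar cycloaddition of a nitrile imine to an imine. The nitrile imine is a chain of C6, N9 and N5, with C6 triple-bonded to N9 and N9 singly bonded to N5; N9 carries the formal positive charge and N5 the formal negative charge. C6 bears a methyl ester group, and N5 bears a methyl group. The imine has its double bond between N7 and C2. C2 is a methylene end with two hydrogens, and N7 bears a cyanomethyl group, a methylene carbon that carries the cyano group. The product side is one molecule, a ring of five atoms, three of them nitrogen and two carbon. C6-N7 is the new bond that joins the ester-bearing carbon to the nitrogen with the cyanomethyl group. N5-C2 is the new bond that joins the methylated nitrogen to the methylene carbon. C6-N9 stands as the one double bond of the ring. N7-C2 drops to a single bond. The formal charges on N9 and N5 are gone, and the product is drawn neutral at every atom. The geometries come from B3LYP-D3(BJ)/def2-SVP and stay the same at both levels; all energies are electronic energies in the gas phase; reaction energies are differences between the separate, relaxed molecules of the two sides. The reaction energy of this step is -62.9 kcal/mol at M06-2X/def2-TZVP, -65.9 kcal/mol at ωB97M-V/def2-TZVP: the reaction energy shifts by -3.0 kcal/mol. Among the 49 steps counted for this class, the shift has a median of -2.6 kcal/mol, eight of ten from -3.2 kcal/mol to -1.9 kcal/mol; this step is among those counted and lies inside that span. For a further step of this class, its reaction energy at M06-2X/def2-TZVP less 2.6 kcal/mol stands for the one at ωB97M-V/def2-TZVP; 0.7 kcal/mol is the margin, as far as that span reaches from the median; what the margin covers is the shift's spread among the counted steps, not the error of either level. This step by the rule: -62.9 kcal/mol less 2.6 kcal/mol comes to -65.5 kcal/mol, where ωB97M-V/def2-TZVP gives -65.9 kcal/mol; the difference, 0.4 kcal/mol, is inside the margin.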